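The forecaster reasoned that polarity would be the awkward point of this step. Partner A is `C[NH:3][CH3:4]`, which bears H4, N3, C4 and H3, and partner B is `NN=[C:2]=[O:9]`, which bears C2 and O9. N3 carries H3 and two methyl groups, and C4 is one of these methyl carbons, with H4 among its hydrogens. C2 is the central carbon of partner B, doubly bonded to O9 and to a nitrogen that carries the amino group. H3 moves from nitrogen to carbon and H4 moves from carbon to oxygen, so each hydrogen crosses from one molecule to the other. N3-H3 and C4-H4 break, while H3-C2 and H4-O9 form. C4-N3 rises to a double bond and C2-O9 drops to a single bond, which turns partner A into an imine. The six atoms N3, H3, C2, O9, H4 and C4 form the ring of the transition state.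

The forecaster judged H3 to be the protic hydrogen of partner A and H4 the hydridic one. It reasoned that C2 would be the electrophilic site of partner B and O9 the basic site. Charge matching should then help neither transfer, since the protic hydrogen would land on the electrophilic carbon and the hydridic hydrogen on the basic oxygen. The forecaster assumed that lone-pair density from the amino nitrogen would dull C2 further. The forecaster inferred a figure for the barrier from this mismatch. It expected that an imine and an enol tautomer would make a product pair without strong stabilization. The forecaster concluded that the saddle point would be late. Both breaking bonds should be well stretched at that point, and both forming bonds should be fairly short. It guessed one length for C4-H4 from this picture. It guessed another for H3-C2, a bond to a carbon mistakenly expected to pyramidalize as it took up hydrogen, when this nearly linear carbon in fact bends to become trigonal planar.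

The calculation locates a saddle point with a single imaginary frequency of 1737i cm-1, and the path runs in one stage. Motion along this mode involves all four reacting bonds: H4-O9 makes up 31% of the stretching of the four forming and breaking bonds in the imaginary mode, and C4-H4 makes up 29% of the stretching of the four forming and breaking bonds in the imaginary mode. Within the same mode, H3-C2 makes up 20% of the stretching of the four forming and breaking bonds in the imaginary mode, and N3-H3 makes up 20% of the stretching of the four forming and breaking bonds in the imaginary mode. Among the frontier orbitals of the partners, the gap from the HOMO of partner A to the LUMO of partner B at B3LYP-D3(BJ)/def2-SVP, 5.7 eV, is smaller than the gap from the HOMO of partner B to the LUMO of partner A at B3LYP-D3(BJ)/def2-SVP, 8.2 eV. For the energy of the saddle point, energies are given in electronic energy at ωB97M-V/def2-TZVP//B3LYP-D3(BJ)/def2-SVP in the gas phase, unless something else is named, and a barrier is counted from the complex of the two partners. Reshaping the partners for this structure has its price: the electronic distortion energy of partner B at B3LYP-D3(BJ)/def2-SVP in the gas phase, 41.7 kcal/mol, is smaller than that of partner A, 50.7 kcal/mol. Between them acts an electronic interaction energy of -35.1 kcal/mol between the two distorted partners at the transition state at B3LYP-D3(BJ)/def2-SVP in the gas phase. The climb of the step comes next, with a barrier in electronic energy above the separated molecules at B3LYP-D3(BJ)/def2-SVP in the gas phase that comes to 57.2 kcal/mol. The calculation then arrives at a barrier in electronic energy above the complex of the two partners at ωB97M-V/def2-TZVP//B3LYP-D3(BJ)/def2-SVP in the gas phase that comes to 68.3 kcal/mol. The blind forecast of 40.0 kcal/mol for the barrier in electronic energy above the complex of the two partners at ωB97M-V/def2-TZVP//B3LYP-D3(BJ)/def2-SVP in the gas phase came out 28.3 kcal/mol too low.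

The geometry of the reacting atoms is the next question. At C2 the optimised structures give H3-C2 at 1.10 Å at the product end of the path and H3-C2 at 1.28 Å at the transition state. The forecast of 1.40 Å for H3-C2 came out 0.12 Å too long. At C4 the calculation has C4-H4 at 1.10 Å at the reactant end of the path and C4-H4 at 1.30 Å at the transition state. The forecast of 1.38 Å for C4-H4 came out 0.08 Å too long, which counts as a hit. At N3 the structures give N3-H3 at 1.02 Å at the reactant end of the path and N3-H3 at 1.31 Å at the transition state. At O9 they give H4-O9 at 0.99 Å at the product end of the path and H4-O9 at 1.30 Å at the transition state.

The electronic structure of the saddle point remains. Here by bond order is meant the Wiberg bond order in the IAO basis, by charge the IAO charge, at B3LYP-D3(BJ)/def2-SVP. At C2 and O9 the calculation has an H3-C2 bond order of 0.49 at the transition state and an H4-O9 bond order of 0.39. At N3 and C4 the matching values are an N3-H3 bond order of 0.43 and a C4-H4 bond order of 0.49. Between the heavy atoms stand a C4-N3 bond order of 1.33 and a C2-O9 bond order of 1.36. How far each bond has travelled is the last question. H3-C2 has made 52% of its change in bond order, and H4-O9 has made 54% of its change in bond order. N3-H3 has made 53% of its change in bond order, and C4-H4 has made 49% of its change in bond order. Taken in pairs, H4-O9 and H3-C2 are about equally far along at the transition state, and at the transition state, N3-H3 and C4-H4 are about equally far along. Along the path N3-H3 and C4-H4 change together. The four forming and breaking bonds have made 52% of their change in bond order on average at the transition state. The blind forecast that the transition state would be late does not hold: the saddle point is central.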